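What happens, bond by bond and at what cost, in the step `C=CC[N:7]=[N+:2]=[N-:6].C[C:1](CO)=[CH2:8]>>C=CC[N:7]1[N:2]=[N:6][CH2:8][C@:1]1(C)CO`?

Start with the drawing and look at what sits on each reacting atom. N7 carries an allyl group, and N6, at the other end of the nitrogen chain, carries nothing. C1 bears a methyl group and a hydroxymethyl group, and C8 is a bare methylene end. Partner A is `C=CC[N:7]=[N+:2]=[N-:6]`, which bears N2, N6 and N7, and partner B is `[CH2:8]=[C:1](C)CO`, which bears C1 and C8.

As drawn, from left to right, this step is a 1,3-dipolar cycloaddition of an azide to an alkene.

N7-C1 and N6-C8 are the new bonds, so two bonds form. The drawn product holds a ring of five atoms. Comparing the two sides of the drawing, C1-C8 drops to a single bond and N7-N2 drops to a single bond.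

Before any calculation, a forecaster looked at these structures and reasoned about what should happen. The forecaster judged that neither partner was activated, so it expected a slow step. It reasoned that bending the linear nitrogen chain and building a quaternary centre at C1 should both cost energy. The forecaster reasoned that N6 and C8 were the unimpeded ends of their partners, and that the bond between them should be short. It expected N7-C1 to stay at a longer separation because of the substituents on C1. It also expected N6-C8 to have moved further toward its product value than N7-C1.

Now let us go to the saddle point itself. Charges are IAO charges and bond orders are Wiberg bond orders in the IAO basis, at B3LYP-D3(BJ)/def2-SVP. The optimised structure has 2.17 Å for N7-C1 and 2.13 Å for N6-C8 at the transition state. For scale, the path ends with N7-C1 measuring 1.48 Å at the product end of the path and N6-C8 measuring 1.48 Å. Take the first of these contacts: the blind forecast of 2.40 Å for N7-C1 at the transition state was 0.23 Å too long. The forecast of 2.15 Å for N6-C8 was 0.02 Å too long, which counts as a hit.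

How far has each new bond come? N7-C1 has made 31% of its change in bond order, and N6-C8 has made 38% of its change in bond order. The blind forecast that N6-C8 would be further along than N7-C1 at the transition state has the numbers leaning in its favour: they put N6-C8 ahead, though not by enough on every measure for a firm call. Where does that place the saddle point on the path? The two forming bonds have made 34% of their change in bond order on average at the transition state, and the saddle point is early. Along the path the bonds change in one stage.

Which partner gives electrons at this point? Partner B has given up 0.08 e of charge at the transition state, and partner A has taken up 0.08 e of charge at the transition state.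

How high is the climb, then? Unless something else is named, an energy here is a free energy (harmonic, 1 M) at ωB97M-V/def2-TZVP on geometries from B3LYP-D3(BJ)/def2-SVP in the gas phase and a barrier is counted from the complex of the two partners. For this step the calculation arrives at a 26.2 kcal/mol barrier at ωB97M-V/def2-TZVP//B3LYP-D3(BJ)/def2-SVP in the gas phase, in free energy (harmonic, 1 M), above the complex of the two partners. The blind forecast of 28.0 kcal/mol for the barrier in free energy (harmonic, 1 M) above the complex of the two partners at ωB97M-V/def2-TZVP//B3LYP-D3(BJ)/def2-SVP in the gas phase was 1.8 kcal/mol too high, which counts as a hit.

What does it cost to bend each partner into shape? The 21.5 kcal/mol of electronic energy to distort partner A, the 10.2 kcal/mol of electronic energy to distort partner B and the electronic interaction energy of -19.2 kcal/mol between them add up to the barrier of 12.5 kcal/mol in electronic energy above the separated molecules at B3LYP-D3(BJ)/def2-SVP in the gas phase.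

And where does the step end? The path closes with a -19.7 kcal/mol reaction energy at ωB97M-V/def2-TZVP//B3LYP-D3(BJ)/def2-SVP in the gas phase, in free energy (harmonic, 1 M), between the minima at the two ends of the path.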